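`Fc1cccc([N+:8]([BH3-:1])=[CH2:2])c1`

Three groups sit on the nitrogen N8 of the left-hand structure: the boron B1 with its three hydrogens, H1 among them, the methylene carbon C2, and a benzene ring with a fluorine meta to the nitrogen: `Fc1cccc([N+:8]([BH3-:1])=[CH2:2])c1>>Fc1cccc([N:8]([BH2:1])[CH3:2])c1`. The step drawn here, read from left to right, is a hydride shift from boron to carbon in the Lewis adduct of a borane and an imine. The step starts from the Lewis adduct of the borane and the imine, and the B-N bond stays; the saddle point and the path are computed here for that adduct alone, in the gas phase. In the reactant N8 bears a formal positive charge and B1 a formal negative charge, and N8 is joined to C2 by a double bond. C2 carries two hydrogens. H1 passes from B1 to C2: the B1-H1 bond breaks and the H1-C2 bond forms. C2-N8 drops to a single bond. The product has no formal charges. Its nitrogen N8 has three single bonds, to B1, to C2 and to the ring. B1 ends up with two hydrogens and N8 as its partners, three bonds in all. C2 is now a methyl carbon, with the former H1 as its third hydrogen. Every barrier is taken from the reactant at its lowest located minimum; one level serves throughout, B3LYP-D3(BJ)/def2-SVP, and the energies are electronic; nothing was optimised in a solvent model: the gas-phase geometries are kept, and the energy in such a model is computed on them as they are. For this step a barrier of 26.2 kcal/mol in the gas phase stands beside one of 27.9 kcal/mol in a conductor-like polarizable continuum model of toluene; that makes a shift of +1.7 kcal/mol. In the class as counted, 108 steps, the shifts centre on a median of +1.4 kcal/mol, with eight of ten inside +1.0 kcal/mol to +1.8 kcal/mol; this step is one of the counted; it lies within that span. Should a further step of the class come up, the class's rule gives that step's barrier in the conductor-like model of toluene as the one in the gas phase plus 1.4 kcal/mol; the margin on that is 0.4 kcal/mol, the farthest that the span runs from its median; what the margin covers is the shift's spread among the counted steps, not a model's error. Carried out on this step, the rule gives 26.2 kcal/mol plus 1.4 kcal/mol, that is 27.6 kcal/mol; in the conductor-like model of toluene the calculation finds 27.9 kcal/mol, a distance of 0.3 kcal/mol, inside the margin; had nothing been added, 1.7 kcal/mol would lie between the two.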